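`C[c:1]1[n:9][n:5][cH:11][n:10][n:3]1.C1CC1[CH:6]=[CH2:2]>>C[C@@:1]12[N:9]=[N:5][C@@H:11]([N:10]=[N:3]1)[CH2:2][C@H:6]2C1CC1`

`C[c:1]1[n:9][n:5][cH:11][n:10][n:3]1.FC(F)(F)[CH:6]=[CH2:2]>>C[C@@:1]12[N:9]=[N:5][C@@H:11]([N:10]=[N:3]1)[CH2:2][C@@H:6]2C(F)(F)F`

Each of the two reactions drawn here, read from left to right, is a Diels-Alder reaction of an azine with an alkene or allene.

The single change between the two structures lies on the alkene: the cyclopropyl member carries a cyclopropyl group on C6, and the trifluoromethyl member carries a trifluoromethyl group on that same atom. The other partner is identical in both reactions: a six-membered ring of four nitrogen atoms and two carbon atoms, with a methyl group on C1 and a hydrogen on C11. Round the ring from C1, the atoms run N9, N5, C11, N10, N3. In each alkene, C6 bears the varied group and one hydrogen, and its double-bond partner C2 is a methylene end. In both reactions two bonds form, C1-C6 and C11-C2, and no bond breaks as drawn. C6-C2 drops to a single bond. N3-N10 and N9-N5 each rise to a double bond, while C1-N3, C1-N9, N10-C11 and N5-C11 each drop to a single bond. The varied group stands directly on a reacting atom: C6 gains the bond to C1, the ring carbon that carries the methyl group. Each product is a bicycle with C1 and C11 as bridgeheads, joined by three two-atom bridges: N9-N5, N3-N10 and C2-C6.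

One set of geometries, from B3LYP-D3(BJ)/def2-SVP, serves both levels; both members' barriers are counted from the separated molecules; all barriers here are electronic energies in the gas phase; a gap is called only where it is larger than 1.0 kcal/mol.

The barriers at B3LYP-D3(BJ)/def2-SVP are 10.0 kcal/mol for the cyclopropyl member and 12.3 kcal/mol for the trifluoromethyl member; the cyclopropyl member's is the lower by 2.3 kcal/mol.

For the cyclopropyl member the barrier at ωB97M-V/def2-TZVP is 14.2 kcal/mol, for the trifluoromethyl member it is 17.2 kcal/mol; between the two lies a gap of 3.0 kcal/mol, the cyclopropyl member being the lower.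

The change from B3LYP-D3(BJ)/def2-SVP to ωB97M-V/def2-TZVP moves the cyclopropyl member's barrier by +4.2 kcal/mol and the trifluoromethyl member's by +4.9 kcal/mol; with its sign, as the trifluoromethyl member's barrier less the cyclopropyl member's, the gap reads +2.3 kcal/mol and then +3.0 kcal/mol: a move of 0.7 kcal/mol.

For the 319 pairs counted in this class, which 277 reactions make up, by size, the median move is 4.0 kcal/mol for a barrier and 0.6 kcal/mol for a gap, and eight gaps of ten move by 1.6 kcal/mol or less; 193 of the pairs have a gap that is called at B3LYP-D3(BJ)/def2-SVP: at ωB97M-V/def2-TZVP the order is kept in 151 of these, turned round in 6 and too close to call in 36; this pair is one of those counted.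

Should a further pair of this class come up, carry the gap over from B3LYP-D3(BJ)/def2-SVP to ωB97M-V/def2-TZVP unchanged and allow 1.6 kcal/mol, which covers eight cases of ten; the barriers themselves move at least twice as far: 4.0 kcal/mol in the median against 0.6 kcal/mol; none of these numbers says how accurate either level is.

Here the gap moves by 0.7 kcal/mol, which is within the allowance of 1.6 kcal/mol; the pair's order holds: the cyclopropyl member has the lower barrier at B3LYP-D3(BJ)/def2-SVP and at ωB97M-V/def2-TZVP.

How often such an estimate holds was counted on some computed cases of the class; for further cases it may hold less often.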